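`CN1[CH2:4][C:2](c2cccc([N+](=O)[O-])c2)=[C:3](C)[CH2:9]1`

Around the reacting atoms of this molecule stand three groups: a methyl group on the ring nitrogen, a nitrophenyl group on C2 with its nitro group meta to the bond to the ring, and a methyl group on C3. The reaction as drawn is `CN1[CH2:4][C:2](c2cccc([N+](=O)[O-])c2)=[C:3](C)[CH2:9]1>>Cn1[cH:4][c:2](-c2cccc([N+](=O)[O-])c2)[c:3](C)[cH:9]1.[H][H]`. As drawn, from left to right, this step is a loss of dihydrogen from a five-membered ring (a 1,4-elimination across the ring).

The reactant, `C[C:3]1=[C:2](c2cccc([N+](=O)[O-])c2)[CH2:4]N(C)[CH2:9]1`, is a dihydropyrrole. Its ring holds the nitrogen, C4, C2, C3 and C9, and the one double bond in that ring joins C2 to C3. C4 and C9 are the two methylene carbons, and both are bonded to the nitrogen. C4 bears H4 and one further hydrogen, and its other ring neighbour is C2, the carbon with the nitrophenyl group. C9 bears H9 and one further hydrogen, and its other ring neighbour is C3, the carbon with the methyl group. The two hydrogens that leave sit on different carbons, one on either side of the nitrogen, and neither sits on a carbon of the double bond.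

Two bonds break, H4-C4 and C9-H9, and one forms, H4-H9, which gives the second product, `[H][H]`. Inside the ring, C4-C2 rises to a double bond, C3-C9 rises to a double bond, and C2-C3 drops to a single bond. The two ring bonds to nitrogen are drawn single on both sides. What is new in `C[c:3]1[cH:9]n(C)[cH:4][c:2]1-c1cccc([N+](=O)[O-])c1` is the pyrrole ring, with one hydrogen left on each of C4 and C9.

The geometries come from B3LYP-D3(BJ)/def2-SVP; the barriers, electronic energies in the gas phase, count from the reactant at its lowest located minimum. This step's barrier reads 45.5 kcal/mol at B3LYP-D3(BJ)/def2-SVP and 46.4 kcal/mol at B3LYP-D3(BJ)/def2-TZVP, a move by +0.9 kcal/mol. In its class, 149 steps computed alike, the same change comes to +0.9 kcal/mol in the median and to between +0.3 kcal/mol and +1.7 kcal/mol in eight of ten: this step lies inside that span. For a next step of this class computed alike: add the class's median to the barrier at B3LYP-D3(BJ)/def2-SVP and allow for 0.8 kcal/mol: so near the sum came to the barrier at B3LYP-D3(BJ)/def2-TZVP in eight of ten or more of these steps. On this step itself 45.5 kcal/mol with the median added gives 46.4 kcal/mol, 0.0 kcal/mol from the 46.4 kcal/mol at B3LYP-D3(BJ)/def2-TZVP: within that allowance.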